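The bonds that have to break in `COC(=O)O[C@@H]1C[C@H:8]2[C:9](=O)[O:3][C@@H:2]1[CH:1]=[CH:7]2>>O=[C:9]=[O:3].COC(=O)O[C@@H]1C[CH:8]=[CH:7][CH:1]=[CH:2]1` are C8-C9 and C2-O3, and none forms. The step drawn here, read from left to right, is a retro-Diels-Alder loss of carbon dioxide from the bicyclic adduct of a 2-pyrone and an alkene. The reactant is a bridged bicyclic lactone with C8 and C2 as its bridgeheads, each carrying one hydrogen. One bridge is the lactone link, which runs from C8 through the carbonyl carbon C9 and the ring oxygen O3 to C2. Another is the alkene pair C7 and C1. The third is a two-carbon saturated bridge: a methylene on C8 and, on C2, a ring carbon that bears a methyl carbonate group through oxygen. C9 carries its carbonyl oxygen as well as O3. With C8-C9 and C2-O3 broken, the lactone link leaves as carbon dioxide, in which O3-C9 rises to a double bond. The remaining six-membered carbocycle is a cyclohexadiene: C8-C7 and C1-C2 each rise to a double bond, and C7-C1 drops to a single bond. C8 and C2 are now alkene carbons, each still bearing its one hydrogen. Geometries from B3LYP-D3(BJ)/def2-SVP; on them electronic energies in the gas phase, barriers from the reactant at its lowest located minimum. The barrier of this step: 32.3 kcal/mol at B3LYP-D3(BJ)/def2-SVP; 39.2 kcal/mol at ωB97M-V/def2-TZVP; the move, +6.9 kcal/mol. The 244 steps of its class computed alike show +6.9 kcal/mol in the median for that change, eight of ten between +6.3 kcal/mol and +7.3 kcal/mol: this step lies inside that span. For a next step computed alike expect the barrier at ωB97M-V/def2-TZVP within 0.6 kcal/mol of its barrier at B3LYP-D3(BJ)/def2-SVP plus the class's median: it held in eight of ten or more of these steps. Taken as it is, this step's barrier at B3LYP-D3(BJ)/def2-SVP misses the one at ωB97M-V/def2-TZVP by 6.9 kcal/mol; the class's median added gives a sum of 39.2 kcal/mol, 0.0 kcal/mol away: within the allowance. This step does not belong to the 244 steps counted.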